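Exam question: for the step `[nH]1c2cc(OC)ccc2nc1-c1n[nH]cc1/C=C/c1c[n:5]cc(c1)OC.C[CH2:9][Br:3]>>c1cc(OC)cc2[nH]c(nc12)-c1c(/C=C/c2c[n+:5]([CH2:9]C)cc(c2)OC)c[nH]n1.[Br-:3]`, which bonds change, what does the transition state look like, and what is the barrier?

The N5-C9 bond forms and the C9-Br3 bond breaks, and these are the two bonds that change. The change drawn is a substitution of halide by a pyridine-type nitrogen.

Now the groups on the reacting atoms. N5 is the nitrogen of the pyridine-type ring. Both ring atoms next to N5 carry hydrogen, and the methoxy group and the alkenyl chain stand on the ring carbons beyond them. The substrate also has two five-membered rings, each with two nitrogens. Of all its nitrogens, N5 alone is bonded to C9 in the product. C9 is the methylene carbon of the bromoethane and carries two hydrogens, a methyl group and Br3. Both reactants are neutral as drawn, whereas the product has a formal positive charge on N5, and Br3 appears as bromide with a negative charge.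

Three questions are open. What do the two bonds measure at the transition state? How far has each bond changed there? Which partner gives up electrons?

The two outer pictures supply the comparison: the calculation gives C9-Br3 at 1.96 Å at the path's reactant end and N5-C9 measuring 1.49 Å in the path's last minimum. Between them, the saddle point shows an N5-C9 length of 1.94 Å and C9-Br3 at 2.53 Å in the transition state. The three reacting atoms are arranged with N5-C9-Br3 at 164° at the saddle.

GFN2-xTB yielded the Wiberg bond orders and the charges. For the two reacting bonds, the computed structure has an N5-C9 bond order of 0.37 in the transition structure beside a C9-Br3 bond order of 0.51.

On the question of electrons, the substrate has given up charge at the saddle point, and the bromoethane has taken up charge at the saddle point.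

That leaves the height of the step. Numbers mean gas-phase electronic energy, counted from the complex of the two partners, save where noted. Both geometries and energies were taken from OrbMol v2, a neural network potential. For this displacement the calculation arrives at a barrier of 30.6 kcal/mol. A single starting conformer lies behind the barrier. The potential approximates ωB97M-V with def2-TZVPD.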